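I begin with what is drawn: `C[SiH:4](C)[C@@H:3]1[CH:1]=[CH:9][CH:8]=[C:7]1C(F)(F)F>>C[SiH:4](C)[C@H:1]1[CH:3]=[C:7](C(F)(F)F)[CH:8]=[CH:9]1`. The ring in the reactant has five carbon atoms. C3 is its saturated carbon. C3 carries one hydrogen and the dimethylsilyl group, whose silicon is Si4. Si4 also holds two methyl groups and one hydrogen. C3 has two ring neighbours, C1 and C7. C7 carries the trifluoromethyl group. C1 carries only a hydrogen. The drawing puts double bonds between C1 and C9 and between C8 and C7. Now I read the other side. Si4 sits on C1, and C3 carries only its hydrogen. The trifluoromethyl group is still on C7. C3 now stands between C1 and C7. I write down the changes. Si4-C1 forms. Si4-C3 breaks. C3-C7 rises to a double bond. C9-C8 rises to a double bond. C1-C9 drops to a single bond. C8-C7 drops to a single bond. The silicon moves from one ring carbon to its neighbour, and the two double bonds shift with it.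

As drawn, from left to right, this step is a [1,5]-sigmatropic shift of a silyl group around a cyclopentadiene ring.

I fix my terms now. The level is B3LYP-D3(BJ)/def2-SVP in the gas phase and the energies are given in electronic energy, unless something else is named; a barrier is counted from the minimum at the reactant end of the path. Bond orders are Wiberg bond orders in the IAO basis and charges are IAO charges.

I follow the path from the reactant end and keep my eye on Si4, between C3 and C1. 25% into the stretch of the path in which the bonds change, the electronic energy at B3LYP-D3(BJ)/def2-SVP in the gas phase stands at 9.3 kcal/mol above the minimum at the reactant end of the path; Si4-C1 is 2.42 Å long (bond order 0.15), Si4-C3 is 2.03 Å long (0.63).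

How high is the climb? It comes out as a 14.2 kcal/mol barrier in electronic energy above the minimum at the reactant end of the path at B3LYP-D3(BJ)/def2-SVP in the gas phase. Beside it stands a 12.5 kcal/mol barrier in electronic energy above the minimum at the reactant end of the path at ωB97M-V/def2-TZVP//B3LYP-D3(BJ)/def2-SVP in the gas phase.

Where does the transition state lie? The transition state comes at 47% of the stretch of the path in which the bonds change. Judged by how far the bond changes have come, the transition state is central.

Do Si4-C3 and Si4-C1 change one after the other, or together? Along the path Si4-C3 and Si4-C1 change together.

How far along is each of these two bonds at the transition state? At the transition state, Si4-C3 and Si4-C1 are about equally far along.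

I go on along the path and look again at Si4 and its two ring carbons, C3 and C1. 75% into the stretch of the path in which the bonds change, the electronic energy at B3LYP-D3(BJ)/def2-SVP in the gas phase stands at 8.8 kcal/mol above the minimum at the reactant end of the path; Si4-C1 is 2.02 Å long (bond order 0.66), Si4-C3 is 2.51 Å long (0.10).

At 75% of that stretch the path is not yet at its end: the energy there lies 6.7 kcal/mol above the minimum at the product end of the path. The calculation gives a 2.1 kcal/mol reaction energy in electronic energy between the minima at the two ends of the path at B3LYP-D3(BJ)/def2-SVP in the gas phase.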